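The forecaster in this case had only the structures, the bonds that change, the level, the medium and the questions put to it, and it saw no number of the calculation. Those questions were how high the barrier stands, how long the two forming bonds are at the transition state, and what that transition state looks like. The reaction as drawn is `Cl[C:3]#[N+:9][N-:1]c1ccccc1.N#CC[CH:8]=[CH2:7]>>N#CC[C@H:8]1[N:1](c2ccccc2)[N:9]=[C:3](Cl)[CH2:7]1`. As drawn, from left to right, this step is a 1,3-dipolar cycloaddition of a nitrile imine to an alkene. Partner A is `Cl[C:3]#[N+:9][N-:1]c1ccccc1`, which bears N1, C3 and N9, and partner B is `[CH2:7]=[CH:8]CC#N`, which bears C7 and C8.

The drawing alone settles a good deal. In partner A, N1 bears the phenyl group and a formal negative charge, N9 bears a formal positive charge, and C3 bears the chlorine and is joined to N9 by a triple bond. In partner B, C7 is the terminal methylene end of the double bond, and C8 carries the cyanomethyl group. Two bonds form, C3-C7 and N1-C8, and they close a five-membered ring made of C3, N9, N1, C8 and C7. In the product C7-C8 has dropped to a single bond, and C3-N9 is drawn as a double bond.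

The forecaster reasoned that the phenyl group on N1 would spread out the negative charge on that nitrogen and that the chlorine on C3 would stabilise partner A. It expected partner A to be less reactive on both counts, with the barrier raised somewhat. The forecaster judged that the cyano group would withdraw electron density only mildly from one carbon away, and that partner B would stay essentially unactivated. It concluded that the barrier above the complex of the two partners should be greater than for a strongly activated alkene.

For the lengths, the two forming bonds were expected to differ. The forecaster pictured C7 as the less hindered terminal carbon and expected C3-C7 to be the shorter forming bond. It thought that N1-C8 would be the longer one, since that bond would join the more substituted carbon to the phenyl-bearing nitrogen. The forecaster assumed a strongly exothermic step that would build a new ring from a reactive partner A. It concluded that both forming bonds would remain long and that each partner would stay close to its starting geometry. On this reasoning the transition state should lie early along the path.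

The calculation now speaks to these matters in turn. Its saddle point has a single imaginary frequency of 220i cm-1, and along the path the bonds change in one stage. The optimised structure there has C3-C7 at 2.35 Å at the transition state. The forecast of 2.20 Å for C3-C7 turned out 0.15 Å too short, which counts as a hit. The second forming bond appears as N1-C8 at 2.62 Å. The forecast of 2.45 Å for N1-C8 turned out 0.17 Å too short. At the other end of the path the ring bonds stand as C3-C7 at 1.51 Å at the product end of the path and N1-C8 at 1.47 Å. Of the stretching of the two forming bonds in the imaginary mode, C3-C7 makes up 67%.

The height of the step comes next, and here the level is ωB97M-V/def2-TZVP//B3LYP-D3(BJ)/def2-SVP in the gas phase, energies are told in electronic energy and a barrier is measured from the complex of the two partners, save where something else is named. For this step the computed profile has a barrier of 7.6 kcal/mol above the complex of the two partners, in electronic energy at ωB97M-V/def2-TZVP//B3LYP-D3(BJ)/def2-SVP in the gas phase. The blind forecast of 13.0 kcal/mol for the barrier in electronic energy above the complex of the two partners at ωB97M-V/def2-TZVP//B3LYP-D3(BJ)/def2-SVP in the gas phase turned out 5.4 kcal/mol too high. Across the whole step the calculation has a reaction energy of -69.1 kcal/mol between the minima at the two ends of the path, in electronic energy at ωB97M-V/def2-TZVP//B3LYP-D3(BJ)/def2-SVP in the gas phase.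

Turning to the frontier orbitals, the gap from the HOMO of partner A to the LUMO of partner B at B3LYP-D3(BJ)/def2-SVP, 5.9 eV, is larger than the gap from the HOMO of partner B to the LUMO of partner A at B3LYP-D3(BJ)/def2-SVP, 5.3 eV. For the electronic structure along the path, charges are IAO charges and bond orders are Wiberg bond orders in the IAO basis, at B3LYP-D3(BJ)/def2-SVP. The carbon end of partner A carries a charge of -0.12 e on C3 at the reactant end of the path and a charge of -0.04 e on C3 at the transition state. The nitrogen end carries a charge of -0.19 e on N1 at the reactant end of the path and a charge of -0.19 e on N1 at the transition state. Over each whole partner the picture is a net charge of 0.01 e on partner A at the transition state and a net charge of -0.01 e on partner B at the transition state.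

The bond orders give the remaining view of the saddle point. The forming bonds appear as C3-C7 with a bond order of 0.22 at the transition state and N1-C8 with a bond order of 0.14. Within the partners themselves the calculation has C3-N9 with a bond order of 2.02, C7-C8 with a bond order of 1.74 and N9-N1 with a bond order of 1.41. Measured against the whole path, C3-C7 has made 21% of its change in bond order, and N1-C8 has made 14% of its change in bond order. On average the two forming bonds stand at 18% of their change in bond order. The blind forecast that the transition state would be early holds: this is an early transition state.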